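Start with the groups, read straight off the drawing: `COC[C:3](c1ccoc1)=[O+:6][BH-:5](C)C>>COC[C@H:3](c1ccoc1)[O:6][B:5](C)C`. C3 is the carbonyl carbon, and it carries two carbon groups. One is a methoxymethyl group, bonded to C3 through its methylene end, so the atom next to C3 on that side is a carbon that holds the methoxy oxygen. The other is a furan ring, bonded to C3 through a ring carbon. That ring has five atoms, four carbons and one oxygen, and its point of attachment lies one carbon away from the ring oxygen on the short way round. O6 is the carbonyl oxygen, drawn with a double bond to C3, a single bond to B5 and a formal plus charge. B5 carries a formal minus charge and four substituents: O6, H5 and two methyl groups. The two formal charges sit on neighbouring atoms, and the molecule as a whole is neutral.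

The step drawn here, read from left to right, is a hydride shift from boron to carbon in the Lewis adduct of a borane and a carbonyl compound.

Now the account of the step, bond by bond. H5 starts on B5 and ends on C3, and those two atoms are linked through O6, which gives the chain B5, O6, C3 along which the hydrogen travels. One bond forms and one breaks. H5-C3 forms, as the new bond at the carbonyl carbon. B5-H5 breaks, and B5 is left with three substituents: O6 and the two methyl groups. C3-O6 drops to a single bond. B5-O6 is drawn as a single bond on both sides of the arrow. Both formal charges are gone in the product `COC[C@@H:3]([O:6][B:5](C)C)c1ccoc1`, where O6 is an uncharged oxygen between C3 and B5. C3 now carries four different groups: the former H5, O6, the methoxymethyl group and the furan ring. That makes it a stereocentre, drawn here as one configuration. The furan ring, the methoxymethyl group and the two methyl groups on B5 come through the step with their own bonds as drawn on the left.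

At B3LYP-D3(BJ)/def2-SVP in the gas phase: electronic energies, counted from the minimum at the reactant end of the path; a bond's progress is the share made of its change in Wiberg bond order between the path's two ends. 13.2 kcal/mol up to the saddle point, -34.9 kcal/mol from end to end of the path. At the saddle point H5-C3 measures 1.90 Å (bond order 0.12) and B5-H5 measures 1.27 Å (bond order 0.75). On the mean the two forming and breaking bonds have come 16% of their way at the saddle point; the 85 steps of its class computed alike show a median of 10%, eight of ten between 4% and 14%: this step lies over the upper end of that span. These steps split at their median reaction energy, -37.5 kcal/mol: the more downhill half has its saddle points at a median of 12%, the other half at 10%: 2 points apart, the more downhill half the further along, but step by step the tie is weak (a correlation of -0.16 between reaction energy and progress; short of -0.50): in this class the two halves do not part clearly; this step is of the less downhill half. Its class beside two others computed alike, in the order of their median reaction energies; each gives that median and the median of how far the bonds have come at the saddle points: this step's own class, 85 steps: -37.5 kcal/mol, 10%; 32 steps of the kind a 1,3-shift of boron from carbon to oxygen in an alpha-boryl ketone: -14.0 kcal/mol, 52%; 38 steps of the kind an uncatalysed transfer of two hydrogens from an alcohol to an imine: +2.2 kcal/mol, 52%. Eight of ten or more of the steps of this step's class keep within 6 points of its median; allow for as much on a next step of the class.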